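How does `CC(C)[n:8]1[n:4][n:2][c:9](-c2ccccc2)[n:5]1` come apart into `CC(C)[N-][N+]#Cc1ccccc1` and dinitrogen, and how high is the climb on the way there?

Let us begin with what you can read off the drawing. The ring has five atoms. Going round it you meet N8, N4, N2, C9 and N5. Two of these atoms carry a group: an isopropyl group sits on N8 and a phenyl group sits on C9. N5 carries no group and stands between those two atoms. On the other side of the ring lie N4 and N2, also without any group, with N4 next to N8 and N2 next to C9.

Now look at the products. N4 and N2 leave as `[N:4]#[N:2]`, joined by a triple bond. What stays behind is an open chain of N8, N5 and C9, with the isopropyl group still on N8 and the phenyl group still on C9. That chain is drawn with a negative charge on N8, a positive charge on N5 and a triple bond between N5 and C9. Reading the two drawings side by side, you can see that two ring bonds must break: C9-N2 and N8-N4.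

As drawn, from left to right, this step is a loss of dinitrogen from a 2,5-disubstituted tetrazole to a nitrile imine.

Before any number comes in, it helps to ask what one would expect from these structures alone, so here is how a forecaster reasoned. The cost should come from giving up the ring and from creating a high-energy dipole. The forecaster reasoned that such a ring should need heating well above room temperature, and it guessed a barrier from that. The forecaster argued that N8-N4 would be the weaker of the two breaking bonds. Cleaving it should place charge on N8, where the forecaster thought the isopropyl group could support it, probably mistakenly, since that charge is negative and an alkyl group is usually a weak electron donor. C9-N2 was thought to be strengthened by conjugation with the phenyl ring. The forecaster concluded that N8-N4 would change before C9-N2. The two fragments should then separate in a single motion with no intermediate. The forecaster judged that the step would be clearly uphill, so it expected a late transition state with both bonds long.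

Now we can turn to the calculation, and two conventions come along with it. Please note that energies are given in electronic energy at B3LYP-D3(BJ)/def2-SVP in the gas phase, unless something else is named, and a barrier is counted from the minimum at the reactant end of the path. In the same way, charges are IAO charges and bond orders are Wiberg bond orders in the IAO basis.

Let us walk along the path from the reactant end. Where does the transition state lie? The transition state lies at 56% of the stretch of the path in which the bonds change. What do the two breaking ring bonds look like at that spot? 56% into the stretch of the path in which the bonds change, the electronic energy at B3LYP-D3(BJ)/def2-SVP in the gas phase stands at 44.6 kcal/mol above the minimum at the reactant end of the path; C9-N2 is 1.83 Å long (bond order 0.50), N8-N4 is 2.15 Å long (0.34).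

How high is the summit, then? The climb comes out as a barrier of 44.6 kcal/mol in electronic energy above the minimum at the reactant end of the path at B3LYP-D3(BJ)/def2-SVP in the gas phase. Beside it stands a barrier of 52.2 kcal/mol in electronic energy above the minimum at the reactant end of the path at ωB97M-V/def2-TZVP//B3LYP-D3(BJ)/def2-SVP in the gas phase. For the height, the blind forecast of 40.0 kcal/mol for the barrier in electronic energy above the minimum at the reactant end of the path at B3LYP-D3(BJ)/def2-SVP in the gas phase came out 4.6 kcal/mol too low. Concerning the position of the summit, the blind forecast that the transition state would be late holds: judged by how far the bond changes have come, the transition state is late. The forecast that the path would run in one stage holds: the path runs in one stage.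

Next, what about the timing of the two breaking ring bonds? N8-N4 is half changed at 32% of the stretch of the path in which the bonds change, and C9-N2 is half changed at 49% of that stretch. The blind forecast that N8-N4 would change before C9-N2 along the path has the numbers leaning its way: they put N8-N4 ahead, though not by enough on every measure for a firm call.

Let us walk on past the summit and look once more at the same two ring bonds, at the last point we will visit. 97% into the stretch of the path in which the bonds change, the electronic energy at B3LYP-D3(BJ)/def2-SVP in the gas phase stands at 32.9 kcal/mol above the minimum at the reactant end of the path; C9-N2 is 2.42 Å long (bond order 0.09), N8-N4 is 2.51 Å long (0.09). At 97% of that stretch the path is not yet at its end: the energy there lies 7.0 kcal/mol above the minimum at the product end of the path. The calculation finds a 25.9 kcal/mol reaction energy in electronic energy between the minima at the two ends of the path at B3LYP-D3(BJ)/def2-SVP in the gas phase.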